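`COc1c(O[C@@H]2CCCC[C:7]2=[O:4])ccc2c(C)cc(=O)oc12.[IrH+:1]<-1<-2<-3<-4<-5([N:5](CC[NH2:6]5)S(=O)(=O)c5ccc(C)cc5)<-[c]5(C)[c-]4(C)[c]3(C)[c]2([c]15C)C`

A: The organic partner is a cyclohexanone, and the ring carbon bonded to C7 carries an ether oxygen that ties it to a coumarin bearing methoxy and methyl groups. What meets this ketone?

B: The iridium hydride complex, shown with the ketone in this step: `COc1c(O[C@@H]2CCCC[C:7]2=[O:4])ccc2c(C)cc(=O)oc12.[IrH+:1]<-1<-2<-3<-4<-5([N:5](CC[NH2:6]5)S(=O)(=O)c5ccc(C)cc5)<-[c]5(C)[c-]4(C)[c]3(C)[c]2([c]15C)C>>COc1c(O[C@@H]2CCCC[C@H:7]2[OH:4])ccc2c(C)cc(=O)oc12.[Ir+:1]1<-2<-3<-4<-5(<-[c]6(C)[c]5(C)[c]2(C)[c-]3([c]46C)C)[NH:6]CC[N:5]1S(=O)(=O)c1ccc(C)cc1`.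

A: What sits on the metal?

B: The ligands on Ir1 at the start include pentamethylcyclopentadienyl and a tosylated ethylenediamine. H1 is bonded to Ir1, H6 is bonded to N6, and N5 holds the sulfonyl group. Arrows in the drawing mark ligand atoms that lend electrons to the metal, and arrows from neighbouring carbons stand together for one side-on hold. The charges drawn on the metal and on its ring cancel, and the complex is neutral.

A: And what changes?

B: As drawn, the step is a transfer of two hydrogens, one from iridium and one from nitrogen, to a carbonyl group. By the drawing, C7-H1 and O4-H6 form while Ir1-H1 and N6-H6 break. The two molecules make up one complex at the start and at the end.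

A: What did the work?

B: Energies and structures were computed with a neural network potential named OrbMol v2.

A: What lies around this step in the cycle?

B: Just this step of the cycle was calculated.

A: Then tell me about the forecast.

B: The forecaster saw the structures, the type of step, the method and a remark on the start, and no number. The forecaster reasoned that the electron-rich methylated ring made the iridium hydride strongly hydridic, and that H6 remained a good hydrogen-bond donor even though the tosyl group left the neighbouring nitrogen electron-poor. It took the starting minimum for an encounter complex with O4 already held by H6, and it counted that attraction as part of the start, which argued for a modest barrier. It judged the ketone somewhat activated by the aryloxy group beside C7, yet hindered and less electrophilic than an aldehyde, and it pictured a concerted, asynchronous step in which H1 moved first and H6 followed readily, the tightening hydrogen bond offsetting part of the charge separation. It reckoned that the new C7-H1 and O4-H6 bonds roughly paid for the lost carbonyl pi bond and the metal-hydride and N6-H6 bonds, while donation from N6 and the delocalised ring helped the unsaturated metal, which pointed to a step slightly downhill. Last, it placed the saddle point near the middle of hydride transfer, slightly early, with Ir1-H1 stretched and C7-H1 still long.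

A: What did the calculation find?

B: OrbMol v2 aims to copy ωB97M-V/def2-TZVPD, and a small network trained at this level on like steps corrected the electronic energies. The energies come first. The measure is gas-phase electronic energy, from the first minimum. The path takes a climb of 19.0 kcal/mol to the saddle point. The start is one located arrangement of the partners, in one conformer, which need not be the lowest. The end lies 1.7 kcal/mol above the start. The electronic energies hold no zero-point energy.

A: How did the forecast fare on those energies?

B: On the barrier the forecaster gave 9.0 kcal/mol, which is 10.0 kcal/mol too low. For the end minus the start the guess came to -2.0 kcal/mol, 3.7 kcal/mol too low.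

A: How far has the hydride gone at the top of the barrier?

B: The hydride still bridges metal and carbon at the saddle point, nearer to carbon, while the proton is on the move. Ir1-H1 is 1.60 Å in the starting form and 1.91 Å at the top of the barrier. The guess for Ir1-H1 at the saddle point, 1.74 Å, proved 0.17 Å too short. C7-H1 goes from 1.23 Å at the top of the barrier to 1.10 Å in the final form. On C7-H1 at the saddle the forecaster gave 1.55 Å, which is 0.32 Å too long.

A: And the proton?

B: N6-H6 is 1.02 Å in the starting form and 1.16 Å at the top of the barrier. O4-H6 is 0.98 Å in the final form. No length is given for O4-H6 at the transition state, where the method is less certain.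

A: What does the carbonyl group do along the way?

B: O4-C7 moves from 1.21 Å in the starting form to 1.33 Å at the top of the barrier and to 1.42 Å in the final form.

A: And the diamine on the metal?

B: Ir1-N6 passes from 2.15 Å in the starting form to 2.10 Å at the top of the barrier and to 1.97 Å in the final form. Ir1-N5 goes from 2.10 Å through 2.08 Å at the top of the barrier to 2.01 Å.

A: What angles do the travelling hydrogens make?

B: The angle Ir1-H1-C7 measures 149° at the top of the barrier. At the top of the barrier the angle N6-H6-O4 comes to 163°.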